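`C=C[C:4]#[N+:9][O-:7].C[C:5](C)=[N:2]CC#N>>C=C[C:4]1=[N:9][O:7][C:5](C)(C)[N:2]1CC#N`

`Br[C:4]#[N+:9][O-:7].C[C:5](C)=[N:2]CC#N>>C[C:5]1(C)[O:7][N:9]=[C:4](Br)[N:2]1CC#N`

The two reactions drawn here belong to one class: read from left to right, each is a 1,3-dipolar cycloaddition of a nitrile oxide to an imine.

Both the vinyl member and the bromo member use one imine, `C[C:5](C)=[N:2]CC#N`: N2 is double-bonded to C5, C5 carries two methyl groups, and N2 carries a cyanomethyl group. The nitrile oxide core is also common to both: C4 is triply bonded to N9, which bears a formal positive charge, and N9 is singly bonded to O7, which bears a formal negative charge. In each member two new bonds form, C4-N2 and O7-C5, and no bond breaks. C4-N9 drops to a double bond, and N2-C5 drops to a single bond. The one group that differs sits on C4: the vinyl member has a vinyl group there, in `C=C[C:4]#[N+:9][O-:7]`, and the bromo member has a bromine atom, in `[O-:7][N+:9]#[C:4]Br`. C4 is itself a reacting atom, one at which a new bond forms. Each product is a neutral five-membered ring of C4, N9, O7, C5 and N2, `C=C[C:4]1=[N:9][O:7][C:5](C)(C)[N:2]1CC#N` for the vinyl member and `C[C:5]1(C)[O:7][N:9]=[C:4](Br)[N:2]1CC#N` for the bromo member. In the ring, C4 keeps its vinyl group or bromine atom, C5 its two methyl groups and N2 its cyanomethyl group.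

The level B3LYP-D3(BJ)/def2-SVP and the gas phase hold for every barrier here; both kinds of energy are asked on one set of geometries, optimised at B3LYP-D3(BJ)/def2-SVP, with the harmonic frequencies from there; for either member a barrier is the height above the separated molecules; a gap is called only where it is larger than 1.0 kcal/mol; for the free energies every molecule counts as an ideal gas at 1 atm and 298.15 K; from two separated molecules a barrier in free energy also counts the free motion that is lost when the two move as one at the saddle point, which the electronic energy leaves out. In electronic energy the barrier is 4.2 kcal/mol for the vinyl member and 3.8 kcal/mol for the bromo member: the two lie 0.4 kcal/mol apart, too close to call. In free energy, the vinyl member has a barrier of 18.6 kcal/mol and the bromo member one of 16.9 kcal/mol; the bromo member's is the lower by 1.7 kcal/mol. Going from electronic energy to free energy, the barrier of the vinyl member moves by +14.4 kcal/mol, that of the bromo member by +13.1 kcal/mol; with its sign, as the bromo member's barrier less the vinyl member's, the gap reads -0.4 kcal/mol and then -1.7 kcal/mol: a move of 1.3 kcal/mol. Taking the counted pairs of the class together, 70 pairs of 61 reactions, a barrier's move has a median size of 13.1 kcal/mol, a gap's move one of 0.8 kcal/mol, and eight of ten gaps move by no more than 1.5 kcal/mol; of the 59 pairs whose gap is called in electronic energy, the order is kept in free energy by 46, turned round by none and too close to call for 13; this pair is one of those counted. Should a further pair of this class come up, the gap in free energy is estimated as the gap in electronic energy, plus or minus 1.5 kcal/mol in eight cases of ten; a single barrier is another matter: its median move, 13.1 kcal/mol, is at least twice the gap's, 0.8 kcal/mol; these numbers are on the change of the kind of energy alone, not on how true the harmonic treatment is. The gap of this pair moves by 1.3 kcal/mol, which lies within the 1.5 kcal/mol of eight in ten; in electronic energy the two are too close to call; in free energy the bromo member has the lower barrier.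

How often such an estimate holds was counted on some computed cases of the class; for further cases it may hold less often.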